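Good morning, everyone. Start with what sits on the reacting atoms in `C[C:7]1=[N+:6]([O-:3])CCC1.C[C:2](CO)=[CH2:4]>>C[C@@:7]12CCC[N:6]1[O:3][CH2:4][C@:2]2(C)CO`. On the left, C7 carries a methyl group and belongs to a five-membered ring. It is double-bonded to the positively charged N6, and N6 holds the negatively charged O3. On the alkene, C2 carries a methyl group and a hydroxymethyl group, while C4 is a methylene end. What must change? Two bonds form, C7-C2 and O3-C4. C7-N6 drops to a single bond, and C2-C4 drops to a single bond.

The step drawn here, read from left to right, is a 1,3-dipolar cycloaddition of a nitrone to an alkene.

In the calculation, the reacting atoms form a ring of five atoms at the saddle point, and its shape is exo, with the methyl group on the alkene as the reference.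

How high is the barrier of this step? Does the answer depend on where you start counting, and on the method you use? Before any number, here is the convention: unless something else is named, barriers are counted from the separated molecules and given in electronic energy, in the gas phase, at ωB97M-V/def2-TZVP//B3LYP-D3(BJ)/def2-SVP. The calculation finds a barrier that comes to 19.8 kcal/mol in electronic energy above the separated molecules at ωB97M-V/def2-TZVP//B3LYP-D3(BJ)/def2-SVP in the gas phase.

Where does that count begin? You can start from the two molecules apart, as we just did. You can also start from the complex that they form, a minimum at the reactant end of the path. From that minimum, the same saddle point has a barrier that comes to 24.9 kcal/mol in electronic energy above the complex of the two partners at ωB97M-V/def2-TZVP//B3LYP-D3(BJ)/def2-SVP in the gas phase.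

How far apart do those two zeros lie at the level that produced the geometries? Counted from the complex of the two partners the barrier in electronic energy at B3LYP-D3(BJ)/def2-SVP in the gas phase is 6.8 kcal/mol higher than counted from the separated molecules. The depth of the complex is no sharp number here: in a double-zeta basis close partners borrow each other's basis functions, and that lowers both the complex and the transition state by a few kcal/mol against the separated molecules.

Now leave the starting point and take up the method. What does each method give for this one saddle point? Keeping the structures of the saddle point and of the minima on both sides as B3LYP-D3(BJ)/def2-SVP gave them, the barrier in electronic energy above the separated molecules in the gas phase is 15.0 kcal/mol at B3LYP-D3(BJ)/def2-SVP, 26.7 kcal/mol at B3LYP/6-31G(d), 19.2 kcal/mol at PBE0-D3(BJ)/def2-TZVP, 16.6 kcal/mol at ωB97X-D/def2-SVP and 19.8 kcal/mol at ωB97M-V/def2-TZVP.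

How does each stand against the level of the geometries? Going from B3LYP-D3(BJ)/def2-SVP to ωB97X-D/def2-SVP//B3LYP-D3(BJ)/def2-SVP, in electronic energy in the gas phase, raises the barrier, counted from the separated molecules, by 1.6 kcal/mol. Then, going from B3LYP-D3(BJ)/def2-SVP to PBE0-D3(BJ)/def2-TZVP//B3LYP-D3(BJ)/def2-SVP, in electronic energy in the gas phase, raises the barrier, counted from the separated molecules, by 4.2 kcal/mol. Finally, going from B3LYP-D3(BJ)/def2-SVP to B3LYP/6-31G(d)//B3LYP-D3(BJ)/def2-SVP, in electronic energy in the gas phase, raises the barrier, counted from the separated molecules, by 11.7 kcal/mol.

Where does the step lead? The path ends at `C[C@:2]1(CO)[CH2:4][O:3][N:6]2CCC[C@:7]21C`, where C7-C2 and O3-C4 are in place. The step has a reaction energy that comes to -9.5 kcal/mol in electronic energy between the minima at the two ends of the path at B3LYP-D3(BJ)/def2-SVP in the gas phase. The same path has a reaction energy that comes to -16.6 kcal/mol in electronic energy between the minima at the two ends of the path at ωB97M-V/def2-TZVP//B3LYP-D3(BJ)/def2-SVP in the gas phase.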